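What happens to the bonds when these two molecules react, and how high is the climb?

Good question; let us start with the drawing. Here is the step: `CCC/[C:1](C)=[S+:3]/[O-:5].COC(=O)C[C:6]#[CH:9]>>CCC[C@:1]1(C)[S:3][O:5][CH:9]=[C:6]1CC(=O)OC`. On the left partner, C1 carries a methyl group and a propyl chain, and a double bond joins it to S3. S3 bears a positive charge and is bonded to O5, which bears a negative charge. On the right partner, C6 and C9 are the two carbons of a triple bond. C9 is the end of the chain and carries a hydrogen. C6 carries a methylene group, and that methylene group leads on to the ester group.

The step drawn here, read from left to right, is a 1,3-dipolar cycloaddition of a sulfine (a thiocarbonyl oxide) to an alkyne.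

Now compare the two sides of the arrow. C1-C6 is a new bond and O5-C9 is a new bond. Each of them joins one partner to the other, so a ring closes. Walk round that ring in the drawn product: C1, S3, O5, C9, C6 and back to C1, five atoms. C1-S3 drops to a single bond. C6-C9 is drawn triple on the left and double on the right. C1 keeps its methyl group and its propyl chain. The side chain with the ester group stays on C6, and the hydrogen stays on C9.

We need two conventions for the numbers. The level is B3LYP-D3(BJ)/def2-SVP in the gas phase and the energies are given in electronic energy, unless something else is named; a barrier is counted from the complex of the two partners. Also, the bond orders are of Wiberg's kind, in the IAO basis and the charges are IAO charges.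

We now follow the path from the reactant end. Keep your eye on the atom pairs C1 and C6, and O5 and C9. In the calculation, 23% into the stretch of the path in which the bonds change, the electronic energy at B3LYP-D3(BJ)/def2-SVP in the gas phase stands at 22.9 kcal/mol above the complex of the two partners; C1-C6 is 2.49 Å long (bond order 0.16), O5-C9 is 2.20 Å long (0.20).

Where does the transition state lie? The transition state comes at 38% of the stretch of the path in which the bonds change.

How high does that saddle point stand? The calculation finds a barrier in electronic energy above the complex of the two partners at B3LYP-D3(BJ)/def2-SVP in the gas phase that comes to 25.7 kcal/mol. Beside it stands a barrier in electronic energy above the complex of the two partners at ωB97M-V/def2-TZVP//B3LYP-D3(BJ)/def2-SVP in the gas phase that comes to 33.1 kcal/mol.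

How much of the change in bond order have the forming bonds made at the saddle point? The two forming bonds have made 32% of their change in bond order at the transition state, on average: by that measure (under 40% early, over 60% late) it is early; where it lies on the way, in per cent of the stretch, is another measure.

Along the path the bonds change in one stage.

Now return to C1-C6 and O5-C9 on the product side of the saddle point. Computed for these two bonds, 76% into the stretch of the path in which the bonds change, the electronic energy at B3LYP-D3(BJ)/def2-SVP in the gas phase stands at 4.4 kcal/mol below the complex of the two partners; C1-C6 is 1.94 Å long (bond order 0.79), O5-C9 is 1.61 Å long (0.88).

Note that the point at 76% of that stretch is not the path's end: its energy stands 44.7 kcal/mol above the minimum at the product end of the path. The computed figure for the whole step is a reaction energy of -49.1 kcal/mol in electronic energy between the minima at the two ends of the path at B3LYP-D3(BJ)/def2-SVP in the gas phase. The def2-SVP basis is too small for the bonds of oxidised sulfur. With the geometries unchanged, a better level, ωB97M-V/def2-TZVP, gives this step a reaction energy of -40.9 kcal/mol.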